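Student: When somebody quotes the barrier of this step, which number do they mean?

Tutor: Start with the bonds, which you can read off the drawing: in `C/[N:6]=[C:8](\C)[O:3][c:4]1ccc(F)cc1>>C[N:6]([C:8](C)=[O:3])[c:4]1ccc(F)cc1`, C4-N6 forms and C4-O3 breaks. C4 is a carbon of the fluorinated ring, so that ring passes from O3 to N6. In the same step O3-C8 rises to a double bond and C8-N6 drops to a single bond. As drawn, from left to right, this step is a Chapman rearrangement.

Now your question splits into several. How high is the saddle point above the reactant? What happens to that number when we change the kind of energy? And from which zero do we count it?

The level is ωB97M-V/def2-TZVP//B3LYP-D3(BJ)/def2-SVP in the gas phase and the energies are given in electronic energy, unless something else is named; a barrier is counted from the reactant at its lowest located minimum. Bare electronic energy is where we begin, and here the calculation gives a barrier in electronic energy above the reactant at its lowest located minimum at ωB97M-V/def2-TZVP//B3LYP-D3(BJ)/def2-SVP in the gas phase that comes to 42.7 kcal/mol.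

Zero-point energy is the next kind to bring in, and with it the step has a barrier in electronic energy with zero-point energy above the reactant at its lowest located minimum at ωB97M-V/def2-TZVP//B3LYP-D3(BJ)/def2-SVP in the gas phase that comes to 41.1 kcal/mol. Going from electronic energy to electronic energy with zero-point energy at B3LYP-D3(BJ)/def2-SVP in the gas phase lowers the barrier, counted from the reactant at its lowest located minimum, by 1.6 kcal/mol.

The enthalpy of activation is the difference in enthalpy between the transition state and the reactant at a given temperature and pressure. For this step, the value is a barrier in enthalpy above the reactant at its lowest located minimum at ωB97M-V/def2-TZVP//B3LYP-D3(BJ)/def2-SVP in the gas phase that comes to 41.0 kcal/mol.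

Then we reach free energy, where the step shows a barrier in free energy (harmonic, 1 atm) above the reactant at its lowest located minimum at ωB97M-V/def2-TZVP//B3LYP-D3(BJ)/def2-SVP in the gas phase that comes to 42.1 kcal/mol. Going from electronic energy to free energy (harmonic, 1 atm) at B3LYP-D3(BJ)/def2-SVP in the gas phase moves the barrier, counted from the reactant at its lowest located minimum, by 0.6 kcal/mol, which counts as about the same.

The low modes can be handled in another way, and that treatment yields a barrier in free energy (low modes after Grimme, 1 atm) above the reactant at its lowest located minimum at ωB97M-V/def2-TZVP//B3LYP-D3(BJ)/def2-SVP in the gas phase that comes to 41.4 kcal/mol.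

The standard state is the last thing to vary here. With it, the harmonic treatment yields a barrier in free energy (harmonic, 1 M) above the reactant at its lowest located minimum at ωB97M-V/def2-TZVP//B3LYP-D3(BJ)/def2-SVP in the gas phase that comes to 42.1 kcal/mol, and the other treatment yields a barrier in free energy (low modes after Grimme, 1 M) above the reactant at its lowest located minimum at ωB97M-V/def2-TZVP//B3LYP-D3(BJ)/def2-SVP in the gas phase that comes to 41.4 kcal/mol.

What about the zero? Each barrier so far starts from the reactant at its lowest located minimum. The minimum at the reactant end of the path is a starting point of its own, and from there the calculation has a barrier in electronic energy above the minimum at the reactant end of the path at ωB97M-V/def2-TZVP//B3LYP-D3(BJ)/def2-SVP in the gas phase that comes to 42.7 kcal/mol.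

Finally, where does the step lead?

The step has a reaction energy in electronic energy between the minima at the two ends of the path at B3LYP-D3(BJ)/def2-SVP in the gas phase that comes to -18.9 kcal/mol.

It also has a reaction energy in electronic energy between the minima at the two ends of the path at ωB97M-V/def2-TZVP//B3LYP-D3(BJ)/def2-SVP in the gas phase that comes to -17.6 kcal/mol.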